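Let us begin at the board with what hangs on the reacting atoms, and with the step as drawn: `C/[CH:6]=[CH:8]/[CH:1]=[CH:9]/Cl.Clc1ccccc1[CH:7]=[O:4]>>C[C@@H:6]1[CH:8]=[CH:1][C@H:9](Cl)[O:4][C@@H:7]1c1ccccc1Cl`. In `C/[CH:6]=[CH:8]/[CH:1]=[CH:9]/Cl`, the carbon chain runs C6, C8, C1, C9. C6 at one end carries a methyl group, and C9 at the other end carries a chlorine. In `[O:4]=[CH:7]c1ccccc1Cl`, C7 is the aldehyde carbon, double-bonded to O4. C7 also carries a benzene ring, and that ring has a chlorine on the carbon next to its point of attachment.

Now we compare the two sides. Two bonds form, C6-C7 and C9-O4, and the product has a ring of six atoms. C8-C1 rises to a double bond. C6-C8 drops to a single bond, C1-C9 drops to a single bond and C7-O4 drops to a single bond. The step drawn here, read from left to right, is a hetero-Diels-Alder reaction of a diene with a heterodienophile.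

The saddle point and the minima on both sides are optimised at B3LYP-D3(BJ)/def2-SVP. At the saddle point, the reacting atoms form a ring of six atoms, and the shape is endo. Every other level here is a single point on those structures.

So we have two questions for the board. How high is this saddle point above the separated molecules, and how far does that number differ from level to level? What does the reaction energy come to at each level?

Unless something else is named, barriers are counted from the separated molecules and given in electronic energy, in the gas phase, at B3LYP-D3(BJ)/def2-SVP. For the geometry's own level, the calculation finds a barrier of 18.9 kcal/mol at B3LYP-D3(BJ)/def2-SVP in the gas phase, in electronic energy, above the separated molecules. Beside this barrier we write a -24.1 kcal/mol reaction energy at B3LYP-D3(BJ)/def2-SVP in the gas phase, in electronic energy, between the separate, relaxed molecules of the two sides.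

Two of the remaining levels share the first part of their name with the geometry's own level, and we take those next. One of them gives a barrier of 31.9 kcal/mol at B3LYP/6-31G(d)//B3LYP-D3(BJ)/def2-SVP in the gas phase, in electronic energy, above the separated molecules. Its entry for the reaction is a -11.4 kcal/mol reaction energy at B3LYP/6-31G(d)//B3LYP-D3(BJ)/def2-SVP in the gas phase, in electronic energy, between the separate, relaxed molecules of the two sides. Set against B3LYP-D3(BJ)/def2-SVP, B3LYP/6-31G(d)//B3LYP-D3(BJ)/def2-SVP raises the barrier, counted from the separated molecules, by 13.0 kcal/mol; both barriers are in electronic energy in the gas phase.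

The second of the pair has a barrier of 23.3 kcal/mol at B3LYP-D3(BJ)/def2-TZVP//B3LYP-D3(BJ)/def2-SVP in the gas phase, in electronic energy, above the separated molecules. For the reaction, we note a -16.2 kcal/mol reaction energy at B3LYP-D3(BJ)/def2-TZVP//B3LYP-D3(BJ)/def2-SVP in the gas phase, in electronic energy, between the separate, relaxed molecules of the two sides. Set against B3LYP-D3(BJ)/def2-SVP, B3LYP-D3(BJ)/def2-TZVP//B3LYP-D3(BJ)/def2-SVP raises the barrier, counted from the separated molecules, by 4.4 kcal/mol; both barriers are in electronic energy in the gas phase.

Two levels with other names remain on our list. The calculation now has a barrier of 21.0 kcal/mol at M06-2X/6-31G(d)//B3LYP-D3(BJ)/def2-SVP in the gas phase, in electronic energy, above the separated molecules. With it comes a -28.4 kcal/mol reaction energy at M06-2X/6-31G(d)//B3LYP-D3(BJ)/def2-SVP in the gas phase, in electronic energy, between the separate, relaxed molecules of the two sides. Set against B3LYP-D3(BJ)/def2-SVP, M06-2X/6-31G(d)//B3LYP-D3(BJ)/def2-SVP raises the barrier, counted from the separated molecules, by 2.1 kcal/mol; both barriers are in electronic energy in the gas phase.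

The last name on the board carries a barrier of 24.2 kcal/mol at ωB97X-D/6-311+G(d,p)//B3LYP-D3(BJ)/def2-SVP in the gas phase, in electronic energy, above the separated molecules. Its partner entry is a -24.3 kcal/mol reaction energy at ωB97X-D/6-311+G(d,p)//B3LYP-D3(BJ)/def2-SVP in the gas phase, in electronic energy, between the separate, relaxed molecules of the two sides. Set against B3LYP-D3(BJ)/def2-SVP, ωB97X-D/6-311+G(d,p)//B3LYP-D3(BJ)/def2-SVP raises the barrier, counted from the separated molecules, by 5.3 kcal/mol; both barriers are in electronic energy in the gas phase.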